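I start with what is drawn. The reactant is `CN(C)[CH:4](C)[CH2:8][C:7](C)=O`. C4 carries a dimethylamino group, a methyl group and the hydrogen H4. Next to it sits the methylene carbon C8. C8 is bonded to C7, the carbonyl carbon, which also bears a methyl group. The products are `C[CH:7]=O` and `CN(C)[C:4](C)=[CH2:8]`.

Now I list the bond changes. C4-H4 breaks. C7-H4 forms. C8-C7 breaks, and that cuts the molecule into two parts. C4-C8 rises to a double bond. The reacting atoms H4, C4, C8 and C7 close a ring of four atoms at the transition state.

What would one expect from the structures alone? The forecaster reasoned that the nitrogen lone pair next to C4 would let H4 leave with hydride character. It pictured the carbonyl carbon C7 as the place that should take up this hydrogen. The forecaster expected C4-H4 to stretch before C7-H4 is properly made, since it thought of a bridged arrangement in which the breaking bond would run ahead of the forming one. The forecaster thought that C8-C7 would let go only on the descent, so it expected a path in two stages behind one transition state. With the hydrogen in mid-flight, the transition state should lie near the middle of the bond changes. The forecaster judged a four-membered hydrogen transfer with carbon-carbon cleavage to be costly, even with the amino group's help, and it guessed the barrier on those grounds.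

I fix my conventions before I walk the path. On energies: barriers are counted from the minimum at the reactant end of the path; unless something else is named they are given in electronic energy, in the gas phase, at B3LYP-D3(BJ)/def2-SVP. On bonds: by bond order is meant the Wiberg bond order in the IAO basis.

I go to the top of the path and look at where H4 stands between C4 and C7, and at the carbon-carbon bond. In the calculation, at 29% of the stretch of the path in which the bonds change the electronic energy at B3LYP-D3(BJ)/def2-SVP in the gas phase is 54.1 kcal/mol above the minimum at the reactant end of the path, with C7-H4 at 1.31 Å (bond order 0.59), C4-H4 at 1.74 Å (0.23), C8-C7 at 1.59 Å (0.86). That point is the saddle point itself: the transition state comes at 29% of the stretch of the path in which the bonds change.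

Which bonds move when? I take the two bonds to hydrogen one by one. C4-H4 reaches half of its change at 21% of that stretch. C7-H4 reaches half of its change at 24% of that stretch. Turning to the sequence of these two: the blind forecast that C4-H4 would change before C7-H4 along the path does not hold: along the path C4-H4 and C7-H4 change together. Then the carbon-carbon bond: C8-C7 reaches half of its change at 65% of the stretch of the path in which the bonds change. Stated as an order, along the path C4-H4 changes before C8-C7, and along the path C8-C7 lags behind C7-H4. The blind forecast that the path would run in two stages does not hold: the path runs in one stage. As for the place of the saddle point, the forecast that the transition state would be central holds: judged by how far the bond changes have come, the transition state is central.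

Next I go to the product end. There I look at the two fragments, at the finished bond to H4 and at what is left between C8 and C7. The computed path shows that at 99% of the stretch of the path in which the bonds change the electronic energy at B3LYP-D3(BJ)/def2-SVP in the gas phase is 28.7 kcal/mol above the minimum at the reactant end of the path, with C7-H4 at 1.12 Å (bond order 0.89), C4-H4 at 2.40 Å (0.00), C8-C7 at 2.34 Å (0.15).

Last, the height. How high is the climb from the reactant? The path has a barrier of 54.1 kcal/mol in electronic energy above the minimum at the reactant end of the path at B3LYP-D3(BJ)/def2-SVP in the gas phase. On the same geometries the second level yields a barrier of 58.7 kcal/mol in electronic energy above the minimum at the reactant end of the path at ωB97M-V/def2-TZVP//B3LYP-D3(BJ)/def2-SVP in the gas phase. For the height, the blind forecast of 38.0 kcal/mol for the barrier in electronic energy above the minimum at the reactant end of the path at B3LYP-D3(BJ)/def2-SVP in the gas phase lies 16.1 kcal/mol under the calculated value.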